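Which bonds between the named atoms are made and broken in `C[C:11]1=[C:1](c2ccc(Br)cc2)[CH2:5][CH:6]=[CH:7][CH2:10]1>>C[c:11]1[c:1](-c2ccc(Br)cc2)[cH:5][cH:6][cH:7][cH:10]1.[H][H]`, and what barrier does the calculation give for the step?

As drawn, from left to right, this step is a loss of dihydrogen from a cyclohexa-1,4-diene to an arene.

H5-H10 has to form, and H5-C5 and C10-H10 have to break. The reactant is built on a six-membered carbon ring of C11, C1, C5, C6, C7 and C10, with double bonds drawn at C1-C11 and C7-C6. C5 and C10 are its two methylene carbons and stand para to each other: H5 is one of the two hydrogens on C5, and H10 is one of the two on C10. C5 is bonded to C1 and C6, and C10 is bonded to C11 and C7. C1 carries a para-bromophenyl group, C11 carries a methyl group, and C6 and C7 bear one hydrogen each. The products are dihydrogen, which holds H5 and H10, and a benzene ring with those two groups on the adjacent carbons C1 and C11. C5-C1, C5-C6, C11-C10 and C10-C7 are drawn single in the reactant and gain double-bond character, and all six ring bonds are aromatic in the product.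

Every barrier here is an electronic energy at B3LYP-D3(BJ)/def2-SVP; a solvent model enters by single points alone, on the geometries optimised in the gas phase; barriers are heights above the reactant at its lowest located minimum.

For this step the calculation gives a barrier of 45.2 kcal/mol in the gas phase and of 44.8 kcal/mol in a conductor-like polarizable continuum model of acetonitrile: the change of medium shifts the barrier by -0.4 kcal/mol.

Looking at all 117 counted steps of this class, the shifts centre on a median of -0.3 kcal/mol, with eight of ten inside -0.5 kcal/mol to -0.1 kcal/mol; this step belongs to those counted and lies within that span.

Turning to a further step of this class, the barrier in the conductor-like model of acetonitrile is estimated as the one in the gas phase less 0.3 kcal/mol, plus or minus 0.2 kcal/mol, the farthest that the span runs from its median; the margin speaks of the shift alone and leaves open whether the continuum model is right; at 0.2 kcal/mol the margin is over half of the median's 0.3 kcal/mol: the rule says which way the barrier shifts rather than how far.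

Carried out on this step, the rule gives 45.2 kcal/mol less 0.3 kcal/mol, that is 44.9 kcal/mol, beside 44.8 kcal/mol computed in the conductor-like model of acetonitrile, a distance of 0.1 kcal/mol, inside the margin; the barrier in the gas phase, left as it is, lies 0.4 kcal/mol from the value computed in the conductor-like model of acetonitrile.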